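Faced with `[CH3:5][OH:6].CC(C)(OC(F)(F)F)[CH:8]=[O:4]>>[CH2:5]=[O:6].CC(C)(OC(F)(F)F)[CH2:8][OH:4]`, the forecaster thought of a single passage in which both hydrogens move together. As drawn, from left to right, this step is an uncatalysed transfer of two hydrogens from an alcohol to a carbonyl group. Partner A is `[CH3:5][OH:6]`, which bears H6, C5, O6 and H5, and partner B is `CC(C)([CH:8]=[O:4])OC(F)(F)F`, which bears O4 and C8. In partner A, C5 carries three hydrogens and the oxygen O6, and O6 carries H6. In partner B, the aldehyde carbon C8 has a double bond to O4, and it is joined to a carbon that bears two methyl groups and a trifluoromethoxy group. Reading the drawing from left to right, H5 travels from C5 to C8, and H6 travels from O6 to O4. H5-C5 breaks, O6-H6 breaks, H5-C8 forms and H6-O4 forms. C5-O6 rises to a double bond and C8-O4 drops to a single bond, which leaves formaldehyde on one side and a primary alcohol on the other.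

With no metal and no outside acid at hand, the forecaster reasoned that the two oxygens would have to carry the developing charges by themselves. It reasoned that such a step should be costly. The forecaster pictured real effort going into lining up the two hydrogens, and it thought that this effort should add to the climb above the complex of the two molecules. The forecaster judged the exchange to be roughly balanced in energy. Turning the alcohol into formaldehyde should cost energy, and turning the aldehyde into its alcohol should pay back a comparable amount. From that balance the forecaster inferred a central transition state, with H6 expected close to midway between the two oxygens. The forecaster argued that oxygen-hydrogen bonds would stay short and that the two oxygens would be held close to each other. The breaking O6-H6 and the forming H6-O4 should then have close values, with H6 expected to stay slightly more attached to O6.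

Now to the calculation, which opens with the shape of the path: the path runs in one stage. Its transition state carries a single imaginary frequency of 1484i cm-1. Within that motion, of the stretching of the four forming and breaking bonds in the imaginary mode, O6-H6 makes up 31%, and of the stretching of the four forming and breaking bonds in the imaginary mode, H6-O4 makes up 32%. On the carbon side, of the stretching of the four forming and breaking bonds in the imaginary mode, H5-C5 makes up 19%, and of the stretching of the four forming and breaking bonds in the imaginary mode, H5-C8 makes up 18%.

What happens to the hydrogen on oxygen? The alcohol begins with O6-H6 measuring 0.97 Å at the reactant end of the path. The optimised saddle point has O6-H6 measuring 1.18 Å at the transition state; the forecast of 1.18 Å for O6-H6 came out exactly right, which counts as a hit. The receiving oxygen, for its part, shows H6-O4 measuring 1.20 Å; the forecast of 1.22 Å for H6-O4 came out 0.02 Å too long, which counts as a hit. The finished alcohol has H6-O4 measuring 0.97 Å at the product end of the path.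

The hydrogen on carbon comes next. Methanol begins with H5-C5 measuring 1.11 Å at the reactant end of the path. At the saddle point the travelling H5 shows H5-C5 measuring 1.36 Å at the transition state and H5-C8 measuring 1.32 Å. The new alcohol ends with H5-C8 measuring 1.11 Å at the product end of the path.

Lengths alone leave open how far each bond has come, and that question needs bond orders. The charges are IAO charges and the bond orders are of Wiberg's kind, in the IAO basis, at B3LYP-D3(BJ)/def2-SVP. Around H5 the saddle point has H5-C5 with a bond order of 0.45 at the transition state and H5-C8 with a bond order of 0.48. Around H6 it has O6-H6 with a bond order of 0.45 and H6-O4 with a bond order of 0.43. The two carbon-oxygen bonds stand at C5-O6 with a bond order of 1.34 and C8-O4 with a bond order of 1.32. On average the four forming and breaking bonds stand at 51% of their change in bond order, and the step has a synchronicity of 0.99 at the transition state. At the transition state, H5-C8, H6-O4, H5-C5 and O6-H6 are about equally far along. The blind forecast that the transition state would be central holds: this is a central transition state.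

Which way does charge go between the two molecules? Across the pair, partner A has given up 0.23 e of charge at the transition state, and partner B has taken up 0.23 e of charge at the transition state. Next come the two carbons that trade H5. The path begins with C5 with a charge of -0.16 e at the reactant end of the path and reaches C5 with a charge of 0.02 e at the transition state. The aldehyde side has C8 with a charge of 0.28 e at the reactant end of the path and then C8 with a charge of 0.13 e at the transition state. The orbitals of the two separate molecules belong here as well, with the HOMO of partner A at -7.3 eV at B3LYP-D3(BJ)/def2-SVP and the LUMO of partner B at -1.4 eV at B3LYP-D3(BJ)/def2-SVP. The gap from the HOMO of partner A to the LUMO of partner B at B3LYP-D3(BJ)/def2-SVP, 5.9 eV, is smaller than the gap from the HOMO of partner B to the LUMO of partner A at B3LYP-D3(BJ)/def2-SVP, 9.0 eV.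

That leaves the cost of the step. Energies are given in electronic energy at ωB97M-V/def2-TZVP//B3LYP-D3(BJ)/def2-SVP in the gas phase, unless something else is named, and a barrier is counted from the complex of the two partners. Between the two ends of the path lies a 1.2 kcal/mol reaction energy in electronic energy between the minima at the two ends of the path at ωB97M-V/def2-TZVP//B3LYP-D3(BJ)/def2-SVP in the gas phase. Getting the two molecules into shape is the next item on the bill: the electronic distortion energy of partner B at B3LYP-D3(BJ)/def2-SVP in the gas phase, 16.4 kcal/mol, is smaller than that of partner A, 46.9 kcal/mol. Against that bill stands an electronic interaction energy of -43.8 kcal/mol between the two distorted partners at the transition state at B3LYP-D3(BJ)/def2-SVP in the gas phase. The 46.9 kcal/mol of electronic energy to distort partner A, the 16.4 kcal/mol of electronic energy to distort partner B and the electronic interaction energy of -43.8 kcal/mol between them add up to the barrier of 19.5 kcal/mol in electronic energy above the separated molecules at B3LYP-D3(BJ)/def2-SVP in the gas phase. The figure for the step itself comes last, and here the calculation gives a barrier in electronic energy above the complex of the two partners at ωB97M-V/def2-TZVP//B3LYP-D3(BJ)/def2-SVP in the gas phase that comes to 32.6 kcal/mol. The blind forecast of 37.0 kcal/mol for the barrier in electronic energy above the complex of the two partners at ωB97M-V/def2-TZVP//B3LYP-D3(BJ)/def2-SVP in the gas phase came out 4.4 kcal/mol too high.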